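The drawing comes before any claim: `c1c(O)c(c(OC)cc1/C=C/C(=C(/C(/[CH:6]=[CH:3]/c1cc(c(c(c1)O)O)OC)=O)OC(=O)C)O)O.[CH:5]1C[CH:8]=[CH:7][CH:9]=1>>C(=C\C(O)=C(\C([C@@H:6]1[C@H:3]([C@H:5]2[CH:9]=[CH:7][C@@H:8]1C2)c1cc(c(O)c(c1)OC)O)=O)OC(=O)C)/c1cc(O)c(c(OC)c1)O`. What can be read off it? In the substrate, C3 and C6 are doubly bonded. C3 carries an aryl ring with two hydroxyl groups and a methoxy group, and C6 carries a carbonyl carbon. In the cyclopentadiene, C5 is doubly bonded to C9 and C7 to C8. Comparing the two sides, C3-C5 forms and C6-C8 forms. C3-C6, C5-C9 and C7-C8 each drop to a single bond, and C9-C7 rises to a double bond.

Read left to right, the step is a Diels-Alder reaction.

What could be claimed before any number? The forecaster saw the drawings, the changing bonds, the method and what was asked, and no number. The forecaster reasoned that the neighbouring ketone would polarise the alkene. The forecaster expected the carbonyl group to lower the acceptor orbital and to put its largest coefficient on C3. C3-C5 should therefore be the shorter of the two forming bonds at the transition state. The aryl ring on C3 should moderate that gap by donating electron density into the alkene. For the barrier, the forecaster reasoned that conjugation between aryl ring, alkene and carbonyl would be partly lost at the saddle point. The substituent on C3 should add a further cost. The ketone should pull the other way as a fairly strong acceptor, helped by the enol hydroxyl group. The forecaster expected the large substrate to gain dispersion attraction with the diene. That attraction should bring the number down noticeably. The forecaster judged that these effects would leave a positive barrier. OrbMol v2 (a neural network potential) produced both energies and geometries. The potential stands in for ωB97M-V with def2-TZVPD. Geometries and energies both include a correction from a small network taught on like steps at the potential's target DFT level.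

What has to be known about the saddle point is the length of each forming bond. How long is C3-C5 there? The computed structure shows C3-C5 at 2.26 Å in the transition state. The guess of 2.15 Å for C3-C5 proved 0.11 Å too short. And the contact on the other side of the ring? The same structure has a C6-C8 length of 2.17 Å at the saddle point. The forecast of 2.40 Å for C6-C8 was 0.23 Å too long. Which of the two is the shorter? C6-C8 at the transition state, 2.17 Å, is shorter than C3-C5, 2.26 Å. The guess that C3-C5 would be the shorter did not hold. A length needs a yardstick, and the product offers one, with C3-C5 measuring 1.57 Å at the end of the path and C6-C8 at 1.56 Å at the end of the path.

How far have the bonds changed at the transition state? Charges and Wiberg bond orders were taken from GFN2-xTB. The forming bonds show C3-C5 with a bond order of 0.28 at the transition state and C6-C8 with a bond order of 0.33. The drawn double bonds show C3-C6 with a bond order of 1.46, C5-C9 with a bond order of 1.49 and C7-C8 with a bond order of 1.47. The bond joining the two double bonds of the cyclopentadiene shows C9-C7 with a bond order of 1.38.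

What remains to be asked about is the energy. Gas-phase electronic energy is meant, counted from the separate molecules. What separates the two sides? The calculation returns a reaction energy that comes to -31.6 kcal/mol between the isolated, relaxed molecules of the two sides. And how high is the saddle point? The step has an activation barrier of 16.1 kcal/mol. The blind forecast of 13.0 kcal/mol for the barrier was 3.1 kcal/mol too low. One starting conformer lies behind the barrier. The carbonyl group on the alkene lies away from the diene (exo), and the other approach is not told here.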